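`C[Si:2](C)(C)[N:3](c1ccc(C#N)cc1)[CH:1]=[O:9]`

Let us start with what sits around the reacting atoms. N3 carries three groups: the trimethylsilyl group through Si2, the formyl carbon C1, and a benzene ring with a cyano group para to N3. C1 bears one hydrogen and a double bond to O9, and O9 has no other neighbour. We write the step out in full: `C[Si:2](C)(C)[N:3](c1ccc(C#N)cc1)[CH:1]=[O:9]>>C[Si:2](C)(C)[O:9]/[CH:1]=[N:3]/c1ccc(C#N)cc1`. As drawn, from left to right, this step is a 1,3-shift of a silyl group from nitrogen to oxygen. Reading across the arrow, Si2-N3 breaks and Si2-O9 forms. On the same drawing N3-C1 rises to a double bond and C1-O9 drops to a single bond. The silicon, with its three methyl groups, ends up on the oxygen, and the ring stays on N3.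

Before we put any number up, we ask what a forecaster who saw only these structures expected. The forecaster reasoned that silicon tolerates an expanded coordination, and it reasoned that the shift should come easily for that reason. The forecaster expected the tight ring geometry and the partial loss of amide conjugation to push the barrier back up. The forecaster argued that the silicon-oxygen bond should be stronger than the silicon-nitrogen bond. It reasoned that this would pull the step toward the product. It thought that amide delocalization would pull the other way, and it thought that the cyano group would trim the advantage of the product. The forecaster concluded that the step should still run downhill.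

Now we need a convention for the board. Barriers are counted from the reactant at its lowest located minimum; unless something else is named they are given in electronic energy, in the gas phase, at ωB97M-V/def2-TZVP//B3LYP-D3(BJ)/def2-SVP. How high is the saddle point? The calculation finds an 18.2 kcal/mol barrier in electronic energy above the reactant at its lowest located minimum at ωB97M-V/def2-TZVP//B3LYP-D3(BJ)/def2-SVP in the gas phase. The blind forecast of 27.0 kcal/mol for the barrier in electronic energy above the reactant at its lowest located minimum at ωB97M-V/def2-TZVP//B3LYP-D3(BJ)/def2-SVP in the gas phase lies 8.8 kcal/mol over the calculated value.

We take the kinds of energy one at a time. With vibration switched on we reach a 17.8 kcal/mol barrier in electronic energy with zero-point energy above the reactant at its lowest located minimum at ωB97M-V/def2-TZVP//B3LYP-D3(BJ)/def2-SVP in the gas phase. Enthalpy brings a 17.4 kcal/mol barrier in enthalpy above the reactant at its lowest located minimum at ωB97M-V/def2-TZVP//B3LYP-D3(BJ)/def2-SVP in the gas phase. The free energy of activation is the difference in Gibbs energy between the saddle point and the reactant, the quantity that enters a rate expression. Taken in the harmonic way, it comes out as an 18.4 kcal/mol barrier in free energy (harmonic, 1 atm) above the reactant at its lowest located minimum at ωB97M-V/def2-TZVP//B3LYP-D3(BJ)/def2-SVP in the gas phase. Treating the low modes after Grimme gives an 18.3 kcal/mol barrier in free energy (low modes after Grimme, 1 atm) above the reactant at its lowest located minimum at ωB97M-V/def2-TZVP//B3LYP-D3(BJ)/def2-SVP in the gas phase. Moving that treatment to the other standard state gives an 18.3 kcal/mol barrier in free energy (low modes after Grimme, 1 M) above the reactant at its lowest located minimum at ωB97M-V/def2-TZVP//B3LYP-D3(BJ)/def2-SVP in the gas phase. The harmonic counterpart is an 18.4 kcal/mol barrier in free energy (harmonic, 1 M) above the reactant at its lowest located minimum at ωB97M-V/def2-TZVP//B3LYP-D3(BJ)/def2-SVP in the gas phase. Going from electronic energy to free energy (low modes after Grimme, 1 M) at B3LYP-D3(BJ)/def2-SVP in the gas phase moves the barrier, counted from the reactant at its lowest located minimum, by 0.1 kcal/mol, which counts as about the same.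

Now we look at where the step leads. The path ends with a reaction energy in electronic energy between the minima at the two ends of the path at ωB97M-V/def2-TZVP//B3LYP-D3(BJ)/def2-SVP in the gas phase that comes to -0.7 kcal/mol. The geometry level has a reaction energy in electronic energy between the minima at the two ends of the path at B3LYP-D3(BJ)/def2-SVP in the gas phase that comes to 0.9 kcal/mol. We also have a reaction energy in electronic energy between the separate, relaxed molecules of the two sides at ωB97M-V/def2-TZVP//B3LYP-D3(BJ)/def2-SVP in the gas phase that comes to -0.7 kcal/mol. The blind forecast of -3.0 kcal/mol for the reaction energy in electronic energy between the separate, relaxed molecules of the two sides at ωB97M-V/def2-TZVP//B3LYP-D3(BJ)/def2-SVP in the gas phase lies 2.3 kcal/mol under the calculated value.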